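`CO/[CH:2]=[CH:9]/[CH:1]=[C:7](/[Si](C)(C)C)[CH3:5]`

Two bonds to settle: H5-C5 and H5-C2. I put the step down as drawn: `CO/[CH:2]=[CH:9]/[CH:1]=[C:7](/[Si](C)(C)C)[CH3:5]>>CO[CH2:2]/[CH:9]=[CH:1]\[C:7]([Si](C)(C)C)=[CH2:5]`. H5-C5 breaks. H5-C2 forms. So H5 leaves the methyl carbon C5 and lands on C2, the carbon that carries the methoxy group. Between those two carbons lie C7, C1 and C9. I go along that chain one bond at a time. C5-C7 rises to a double bond. C7-C1 drops to a single bond. C1-C9 rises to a double bond. C9-C2 drops to a single bond. The trimethylsilyl group stays on C7 on both sides of the arrow. C5 ends as a methylene end, and C2 ends as a saturated carbon. The step drawn here, read from left to right, is a [1,5]-sigmatropic hydrogen shift.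

That settles the structures. Now the energy. I work with one set of geometries: the saddle point and the minima on both sides were optimised at B3LYP-D3(BJ)/def2-SVP in the gas phase. Every other level is a single point on those geometries. How high is the saddle point above the reactant? How much does that number differ from level to level? And what separates the two ends of the path?

Unless something else is named, barriers are counted from the reactant at its lowest located minimum and given in electronic energy, in the gas phase, at B3LYP-D3(BJ)/def2-SVP. At the level of the geometries themselves, the hydrogen shift faces a barrier of 39.6 kcal/mol at B3LYP-D3(BJ)/def2-SVP in the gas phase, in electronic energy, above the reactant at its lowest located minimum. I keep the geometries and change the level. The saddle point now carries a barrier of 41.9 kcal/mol at B3LYP/6-31G(d)//B3LYP-D3(BJ)/def2-SVP in the gas phase, in electronic energy, above the reactant at its lowest located minimum. I change the level once more. This time the calculation arrives at a barrier of 42.5 kcal/mol at ωB97X-D/def2-TZVP//B3LYP-D3(BJ)/def2-SVP in the gas phase, in electronic energy, above the reactant at its lowest located minimum.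

Now the two ends of the path, in the same order of levels. I start from the geometries' own level, which yields a reaction energy of 11.4 kcal/mol at B3LYP-D3(BJ)/def2-SVP in the gas phase, in electronic energy, between the reactant and the product, each at its lowest located minimum. The next level yields a reaction energy of 12.2 kcal/mol at B3LYP/6-31G(d)//B3LYP-D3(BJ)/def2-SVP in the gas phase, in electronic energy, between the reactant and the product, each at its lowest located minimum. The remaining level yields a reaction energy of 9.7 kcal/mol at ωB97X-D/def2-TZVP//B3LYP-D3(BJ)/def2-SVP in the gas phase, in electronic energy, between the reactant and the product, each at its lowest located minimum.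

Back to the saddle point, and to the gap between each single-point level and the geometries' own level. I take them in the order I used for the barriers. With B3LYP-D3(BJ)/def2-SVP as the reference, B3LYP/6-31G(d)//B3LYP-D3(BJ)/def2-SVP gives a barrier, counted from the reactant at its lowest located minimum, that is 2.3 kcal/mol higher, in electronic energy in the gas phase. I turn to the remaining level. With B3LYP-D3(BJ)/def2-SVP as the reference, ωB97X-D/def2-TZVP//B3LYP-D3(BJ)/def2-SVP gives a barrier, counted from the reactant at its lowest located minimum, that is 2.9 kcal/mol higher, in electronic energy in the gas phase.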